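On seeing `C([N:9](CCC[CH2:2][Br:4])C(c1ccccc1)c1ccccc1)c1n(nnn1)C(CC(C)(C)C)(C)C>>C(c1n(C(C)(CC(C)(C)C)C)nnn1)[N+:9]1(CCC[CH2:2]1)C(c1ccccc1)c1ccccc1.[Br-:4]`, the forecaster reasoned that N9 would attack C2 at the back of the carbon-bromine bond and close a ring. As drawn, the step is a ring closure in which an amine displaces bromide from its own chain. N9 in the reactant carries the tetrazolylmethyl group, the diphenylmethyl group and the bromobutyl chain. The product side shows a cation with a five-membered ring, along with bromide. The forecaster thought the tether could bring the nitrogen lone pair close to the back of C2. It reasoned that the main difficulty would be a neutral molecule separating into opposite charges in the gas phase. The forecaster expected this separation to make the climb costly and to leave the carbon-bromine bond strongly stretched at the transition state. Bromide should stay electrostatically tied to the developing ammonium centre, which would limit the cost. The forecaster judged that N9 would be a poorer nucleophile than a simple trialkylamine, because the tetrazolylmethyl group should lower its lone-pair availability. The diphenylmethyl group was thought to burden the forming quaternary centre. Contacts of the departing bromide with the aryl groups and the tetrazole ring might give some stabilisation. The forecaster assumed that freezing the tether would add to the free energy barrier. It pictured the forming nitrogen-carbon bond as clearly longer than its final length.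

The structures and energies were computed with a neural network potential named OrbMol v2. The zero is the starting minimum, with gas-phase free energy (low modes after Grimme, 1 atm and 298 K). The calculation shows a 31.0 kcal/mol barrier; the blind forecast of 27.0 kcal/mol for the barrier ended up 4.0 kcal/mol too low. The step as a whole carries a reaction energy of 9.2 kcal/mol from start to end of the path, with the products still together as an ion pair. Next is the geometry of the two bonds that change, and the bond orders are of Wiberg's kind, computed with GFN2-xTB. The computed structure has a bond order of 0.31 for N9-C2 at the saddle and a bond order of 0.55 for C2-Br4. For the bond that breaks, the computed geometry has C2-Br4 of length 1.95 Å at the start of the path. Next comes C2-Br4 at 2.51 Å at the saddle point; the guess of 2.60 Å for C2-Br4 lay 0.09 Å too long. The bond that forms appears as N9-C2 at 1.52 Å in the path's last minimum. Beside that stands N9-C2 at 2.06 Å in the transition state; the guess of 2.05 Å for N9-C2 lay 0.01 Å too short. The path started from one starting conformer. The potential approximates ωB97M-V in def2-TZVPD. The uphill reaction energy belongs to the gas phase. A polar solvent stabilises the ammonium and bromide ions, and there such a ring closure runs downhill.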